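I start with the drawing: `CCO[C@H](C)n1c([S@+]([O-])[CH2:5][c:3]2ccccn2)nc2ccccc21.C1(=O)c2ccccc2C([N:6]1[O:1])=O>>CCO[C@H](C)n1c([S@+]([O-])[CH:5][c:3]2ccccn2)nc2ccccc21.O=C1[N:6]([OH:1])C(=O)c2ccccc21`. C5 carries H5, a sulfur and, through C3, the pyridine ring. That sulfur bears an oxygen, with a formal plus charge on sulfur and a formal minus on oxygen. In the phthalimide oxyl, O1 sits on N6, and N6 stands between two carbonyl groups. In the product, O1 holds the former H5 and C5 is left as a carbon radical. So H5-O1 forms and C5-H5 breaks.

The reaction is a hydrogen atom transfer to the phthalimide N-oxyl radical.

What might the structures alone suggest? The forecaster was shown the drawings, the changing bonds, the method and the questions, but no number. The forecaster thought that the new oxygen-hydrogen bond would be fairly strong. It reasoned that the pyridine ring would weaken C5-H5 by taking up the developing radical. The step should be roughly thermoneutral or mildly exothermic, so the forecaster expected a nearly symmetric transition state. The forecaster argued that polar effects would work slightly against the step, since an electrophilic oxyl should favour hydridic hydrogens. It reasoned that the sulfinyl group and the pyridine ring would draw electrons away from C5. The forecaster expected the moving hydrogen to sit closer to oxygen, because the oxygen-hydrogen bond should be intrinsically shorter.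

Now I commit to the geometry. For the substrate, I note C5-H5 at 1.09 Å at the start of the path. How far apart are the atoms around H5 at the saddle? The calculation has lengths of 1.17 Å for H5-O1 and 1.37 Å for C5-H5 at the saddle point. The guess of 1.20 Å for H5-O1 turned out 0.03 Å too long. The guess of 1.30 Å for C5-H5 was 0.07 Å too short. For the new bond, I note H5-O1 measuring 0.99 Å at the product end of the path.

I check two neighbouring bonds next. For the link into the pyridine ring, I find a C5-C3 length of 1.50 Å at the path's reactant end, a C5-C3 distance of 1.46 Å in the transition structure and a C5-C3 distance of 1.41 Å at the path's product end. For the link inside the oxyl partner, I find an N6-O1 separation of 1.25 Å at the path's reactant end, an N6-O1 distance of 1.32 Å at the transition state and an N6-O1 distance of 1.36 Å at the end of the path.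

Now the height, and I fix the terms first: barriers count from the partners' complex, as gas-phase electronic energy. Both geometries and energies stem from a neural network potential, OrbMol v2. The potential imitates ωB97M-V/def2-TZVPD. The electronic energies were corrected by a small network trained on similar steps at the potential's target DFT level. The climb comes out as a barrier of 27.4 kcal/mol. The blind forecast of 13.0 kcal/mol for the barrier came out 14.4 kcal/mol too low. Only one starting conformer and arrangement of the partners was followed.

Where does the step finish? The calculation reports an energy of reaction of 6.5 kcal/mol from the first minimum to the last, with the products together as one complex. At this level and between these minima, the step comes out uphill, above the forecaster's guess of roughly thermoneutral or mildly exothermic. Zero-point energy is not part of the electronic energies, and a hydrogen moves in this step. A hydrogen bond that is not drawn joins the former H5 to a ring nitrogen (one bond from C3) at the end. Not drawn is a close contact at the transition state, from H5 to the sulfur of the substrate, which is bonded directly to C5.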